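`CC[N:8](/[CH:6]=[N:2]/c1ccc(Br)cc1)[C:1](C)=O`

What sits where, before anything moves? N8 carries an ethyl group and an acetyl group, whose carbonyl carbon is C1. N8 is also joined to C6, a carbon bearing one hydrogen, and C6 is double-bonded to N2, which bears a bromophenyl ring. The step as drawn is `CC[N:8](/[CH:6]=[N:2]/c1ccc(Br)cc1)[C:1](C)=O>>CC/[N:8]=[CH:6]/[N:2](c1ccc(Br)cc1)[C:1](C)=O`.

As drawn, from left to right, this step is a 1,3-shift of an acyl group between the two nitrogens of an amidine.

Comparing the two sides, C1-N2 forms, C1-N8 breaks, N8-C6 rises to a double bond and C6-N2 drops to a single bond.

What would the height of the barrier depend on? The forecaster reasoned that the lone pair of N2 would attack C1 while the bond to N8 lengthened. It judged the electronic reorganization to be demanding because N2 would have to bend toward C1 with its lone pair partly delocalized. It reasoned that the carbonyl oxygen would help by accepting negative charge, and that the amidine would serve as a good internal nucleophile.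

And which nitrogen should prefer the acetyl group? The forecaster argued that acetyl on the ethyl-bearing nitrogen would give a stronger amide than acetyl on the anilide nitrogen. It expected the aryl-conjugated imine to be more stable than the alkyl imine. The forecaster concluded that the product should lie above the reactant.

What must be fixed before any number can mean something? The level is ωB97M-V/def2-TZVP//B3LYP-D3(BJ)/def2-SVP in the gas phase, the energies are given in electronic energy and a barrier is counted from the reactant at its lowest located minimum, unless something else is named. The calculation then arrives at a barrier of 40.9 kcal/mol above the reactant at its lowest located minimum, in electronic energy at ωB97M-V/def2-TZVP//B3LYP-D3(BJ)/def2-SVP in the gas phase.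

The blind forecast of 31.0 kcal/mol for the barrier in electronic energy above the reactant at its lowest located minimum at ωB97M-V/def2-TZVP//B3LYP-D3(BJ)/def2-SVP in the gas phase lies 9.9 kcal/mol under the calculated value.

From which point is the climb counted, though? The path has a starting minimum of its own, and from that point the saddle stands at a barrier of 37.7 kcal/mol above the minimum at the reactant end of the path, in electronic energy at ωB97M-V/def2-TZVP//B3LYP-D3(BJ)/def2-SVP in the gas phase.

Does the figure survive a change of method on the same structures? The barrier in electronic energy above the reactant at its lowest located minimum in the gas phase, always with the saddle point and the minima on both sides as optimised at B3LYP-D3(BJ)/def2-SVP, comes to 39.3 kcal/mol at B3LYP-D3(BJ)/def2-SVP, 39.3 kcal/mol at B3LYP-D3(BJ)/def2-TZVP, 42.7 kcal/mol at M06-2X/def2-TZVP, 40.5 kcal/mol at ωB97X-D/def2-TZVP and 40.9 kcal/mol at ωB97M-V/def2-TZVP.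

How does each of these stand against the level of the geometries? In electronic energy in the gas phase, the change from B3LYP-D3(BJ)/def2-SVP to B3LYP-D3(BJ)/def2-TZVP//B3LYP-D3(BJ)/def2-SVP moves the barrier, counted from the reactant at its lowest located minimum, by 0.0 kcal/mol: the two values count as about the same. Next, in electronic energy in the gas phase, the change from B3LYP-D3(BJ)/def2-SVP to ωB97X-D/def2-TZVP//B3LYP-D3(BJ)/def2-SVP raises the barrier, counted from the reactant at its lowest located minimum, by 1.2 kcal/mol. A third comparison remains: in electronic energy in the gas phase, the change from B3LYP-D3(BJ)/def2-SVP to M06-2X/def2-TZVP//B3LYP-D3(BJ)/def2-SVP raises the barrier, counted from the reactant at its lowest located minimum, by 3.4 kcal/mol.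

What of a surrounding medium? The barrier, counted from the reactant at its lowest located minimum, falls by 1.3 kcal/mol on the way from the gas phase into the SMD (solvation model based on density) continuum model of acetonitrile, at B3LYP-D3(BJ)/def2-SVP, in electronic energy. For a second solvent, the barrier, counted from the reactant at its lowest located minimum, falls by 1.3 kcal/mol on the way from the gas phase into the SMD (solvation model based on density) continuum model of toluene, at B3LYP-D3(BJ)/def2-SVP, in electronic energy. Staying with that solvent, the barrier, counted from the reactant at its lowest located minimum, moves by 0.5 kcal/mol on the way from the gas phase into a conductor-like polarizable continuum model of toluene, at B3LYP-D3(BJ)/def2-SVP, in electronic energy: the two values count as about the same.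

Where does the step lead? The path ends with a 5.4 kcal/mol reaction energy between the minima at the two ends of the path, in electronic energy at ωB97M-V/def2-TZVP//B3LYP-D3(BJ)/def2-SVP in the gas phase. The geometry's own level yields a 6.7 kcal/mol reaction energy between the minima at the two ends of the path, in electronic energy at B3LYP-D3(BJ)/def2-SVP in the gas phase. The calculation also has a 4.8 kcal/mol reaction energy between the reactant and the product, each at its lowest located minimum, in electronic energy at ωB97M-V/def2-TZVP//B3LYP-D3(BJ)/def2-SVP in the gas phase.

On the position of the product, the blind forecast of 3.0 kcal/mol for the reaction energy in electronic energy between the reactant and the product, each at its lowest located minimum at ωB97M-V/def2-TZVP//B3LYP-D3(BJ)/def2-SVP in the gas phase lies 1.8 kcal/mol under the calculated value and counts as a hit.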